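In `COC(=O)C[N:5]=[N+:6]=[N-:2].C[C:4](CO)=[CH2:3]>>COC(=O)C[N:5]1[N:6]=[N:2][CH2:3][C@:4]1(C)CO`, you have two new bonds to make, N5-C4 and N2-C3. And what do you have to break? No bond is cut outright: C4-C3 drops to a single bond, and N5-N6 drops to a single bond. Now look at the partners. N5 is the azide nitrogen that carries the methylene next to the ester group, and N2 is the terminal nitrogen. On the alkene, C4 bears a methyl group and a hydroxymethyl group, and C3 is a methylene end. As drawn, from left to right, this step is a 1,3-dipolar cycloaddition of an azide to an alkene.

At the saddle point, the reacting atoms N5, N6, N2, C3 and C4 form a ring of five atoms. That saddle point and the minima on both sides were optimised at B3LYP-D3(BJ)/def2-SVP, and every other level here is a single point on those structures. What does B3LYP-D3(BJ)/def2-TZVP do to the barrier? What about PBE0-D3(BJ)/def2-TZVP, and ωB97M-V/def2-TZVP? One convention before any energy: unless something else is named, barriers are counted from the separated molecules and given in electronic energy, in the gas phase, at B3LYP-D3(BJ)/def2-SVP.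

Begin with the level whose name differs from the geometry's own in the basis set alone. With B3LYP-D3(BJ)/def2-SVP as the reference, B3LYP-D3(BJ)/def2-TZVP//B3LYP-D3(BJ)/def2-SVP gives a barrier, counted from the separated molecules, that is 5.9 kcal/mol higher, in electronic energy in the gas phase. Now change the name of the method as well and keep that basis set. With B3LYP-D3(BJ)/def2-SVP as the reference, PBE0-D3(BJ)/def2-TZVP//B3LYP-D3(BJ)/def2-SVP gives a barrier, counted from the separated molecules, that is 5.6 kcal/mol higher, in electronic energy in the gas phase. And the third single point on your list? With B3LYP-D3(BJ)/def2-SVP as the reference, ωB97M-V/def2-TZVP//B3LYP-D3(BJ)/def2-SVP gives a barrier, counted from the separated molecules, that is 8.5 kcal/mol higher, in electronic energy in the gas phase.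

Those are the shifts, so where do the barriers themselves stand? The calculation starts you off with a barrier of 6.5 kcal/mol above the separated molecules, in electronic energy at B3LYP-D3(BJ)/def2-SVP in the gas phase. Next comes a barrier of 12.4 kcal/mol above the separated molecules, in electronic energy at B3LYP-D3(BJ)/def2-TZVP//B3LYP-D3(BJ)/def2-SVP in the gas phase. The second single point supplies a barrier of 12.1 kcal/mol above the separated molecules, in electronic energy at PBE0-D3(BJ)/def2-TZVP//B3LYP-D3(BJ)/def2-SVP in the gas phase. The third supplies a barrier of 15.0 kcal/mol above the separated molecules, in electronic energy at ωB97M-V/def2-TZVP//B3LYP-D3(BJ)/def2-SVP in the gas phase.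

What about the whole step, from the two molecules to the product? Take the levels in the same order. You begin with a reaction energy of -36.5 kcal/mol between the separate, relaxed molecules of the two sides, in electronic energy at B3LYP-D3(BJ)/def2-SVP in the gas phase. Then you have a reaction energy of -27.4 kcal/mol between the separate, relaxed molecules of the two sides, in electronic energy at B3LYP-D3(BJ)/def2-TZVP//B3LYP-D3(BJ)/def2-SVP in the gas phase. Beside it stands a reaction energy of -36.6 kcal/mol between the separate, relaxed molecules of the two sides, in electronic energy at PBE0-D3(BJ)/def2-TZVP//B3LYP-D3(BJ)/def2-SVP in the gas phase. The last entry is a reaction energy of -37.2 kcal/mol between the separate, relaxed molecules of the two sides, in electronic energy at ωB97M-V/def2-TZVP//B3LYP-D3(BJ)/def2-SVP in the gas phase.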